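Which bonds have to be made and broken, between which labelled atoms, in `C/[N:8]=[C:9](\C(F)(F)F)[O:3][c:5]1ccc([N+](=O)[O-])cc1>>C[N:8]([C:9](C(F)(F)F)=[O:3])[c:5]1ccc([N+](=O)[O-])cc1`, and what barrier does this step have?

The step drawn here, read from left to right, is a Chapman rearrangement.

The bond to be made is C5-N8, and the bond to be broken is C5-O3. Two further bonds change their order: O3-C9 rises to a double bond, and C9-N8 drops to a single bond. The reactant is an open-chain imidate, the aryl ester of an imidic acid. Its carbon C9 bears three groups: the trifluoromethyl group and O3 by single bonds, and N8 by a double bond. N8 carries a methyl group beside its double bond to C9. O3 bridges two carbons, with C9 on one side and C5 on the other. C5 belongs to a benzene ring, bears no hydrogen, and has the nitro group para to it on that ring. The group that changes its partner is therefore this para-nitrophenyl group, which is bound to O3 on the left of the arrow and to N8 on the right. The methyl, trifluoromethyl and nitro groups keep all their bonds, and no hydrogen changes place. Reactant and product are isomers, one molecule on each side, and neither bears a net charge. The product is a tertiary amide: N8 now bears the methyl group, the aryl carbon C5 and C9 through three single bonds, and C9 now bears O3 as a carbonyl oxygen.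

Geometries from B3LYP-D3(BJ)/def2-SVP; on them electronic energies in the gas phase, barriers from the reactant at its lowest located minimum. The barrier of this step: 40.5 kcal/mol at B3LYP-D3(BJ)/def2-SVP; 39.2 kcal/mol at B3LYP-D3(BJ)/def2-TZVP; the move, -1.3 kcal/mol. Eight of ten of the 102 steps of its class computed alike show a move between -1.8 kcal/mol and +0.1 kcal/mol, with a median of -0.5 kcal/mol: this step lies inside that span. A small median move, -0.5 kcal/mol: on a next step of this class computed alike allow for 1.3 kcal/mol around the barrier at B3LYP-D3(BJ)/def2-SVP with the median added: so near the sum came to the barrier at B3LYP-D3(BJ)/def2-TZVP in eight of ten or more of these steps. For this step too the sum came within the allowance: 40.0 kcal/mol, 0.8 kcal/mol from its barrier at B3LYP-D3(BJ)/def2-TZVP.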